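The bonds to make and break in this step, `[H]/N=[CH:6]\[N:1](O)N/[CH:7]=[N:3]\C>>[H]/N=[CH:6]\[N:3](C)[C@@H:7]1N[N:1]1O`, are N1-C7 and C6-N3 on the making side and N1-C6 on the breaking side. By its class are meant the steps of two public data sets, computed anew, that share its pattern of bonds formed, broken and changed in order between the same elements. The reactant is one open chain, neutral as drawn. Reading from one end, a nitrogen carrying one hydrogen is double-bonded to C6, and C6 carries one hydrogen of its own. C6 is single-bonded to N1, and N1 bears a hydroxyl group. N1 is also single-bonded to a second, unlabelled nitrogen with one hydrogen on it. That nitrogen is joined to C7, which carries one hydrogen and is double-bonded to N3. N3 bears a methyl group, the end of the chain. The reacting atoms lie in one stretch of this chain: N1 and C6 are neighbours, C7 and N3 are neighbours, and the unlabelled nitrogen stands between N1 and C7. In the same step N1-C6 breaks, C6-N3 forms, N1-C7 forms, and C7-N3 drops to a single bond. At the saddle point the reacting atoms form a ring of four atoms: N1, C6, N3 and C7. The product is an isomer of the reactant, and what is new in it is a three-membered ring of C7, N1 and the unlabelled nitrogen, a diaziridine. In that ring N1 bears the hydroxyl group and C7 bears its hydrogen and N3, while N3 now holds the methyl group, C7 and C6, with C6 still double-bonded to its nitrogen. On geometries from B3LYP-D3(BJ)/def2-SVP throughout: electronic energies in the gas phase, with barriers from the minimum at the reactant end of the path. At B3LYP/def2-SVP this step's barrier is 83.8 kcal/mol, at B3LYP-D3(BJ)/def2-SVP 82.3 kcal/mol: a move by -1.5 kcal/mol. In its class, 101 steps computed alike, the same change comes to -0.6 kcal/mol in the median and to between -1.7 kcal/mol and +0.2 kcal/mol in eight of ten: this step lies inside that span. Add the class's median to a barrier at B3LYP/def2-SVP: in eight of ten or more of these steps the sum lay within 1.1 kcal/mol of the barrier at B3LYP-D3(BJ)/def2-SVP; on a next step of the class allow for as much. For this step the sum is 83.2 kcal/mol and the barrier at B3LYP-D3(BJ)/def2-SVP 82.3 kcal/mol: 0.9 kcal/mol apart, within the allowance; taken as it is, the barrier at B3LYP/def2-SVP misses that at B3LYP-D3(BJ)/def2-SVP by 1.5 kcal/mol; this step is itself among the 101 steps counted.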